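The reactant `N[C:4](=O)[CH2:6]C[C:5](N)=[O:1]` carries two primary amide groups joined by a chain of two methylene carbons. C4 is one amide carbon, bearing an amino group and its own carbonyl oxygen, and it is bonded to the methylene carbon C6. C5 is the other amide carbon, bearing an amino group and the carbonyl oxygen O1, and it is bonded to the second, unlabelled methylene carbon. In the product `N[C:4](=O)[O:1][C:5]1(N)C[CH2:6]1` C5 sits in a three-membered ring with both methylene carbons, keeps its amino group, and holds O1 by a single bond; O1 in turn is attached to C4, whose amino group and carbonyl oxygen are unchanged. Setting the two drawings side by side gives the list of changes. C6-C5 forms and makes the three-membered ring. C4-O1 forms. C6-C4 breaks. C5-O1 drops to a single bond. The four reacting atoms C4, C6, C5 and O1 form a ring of four atoms at the transition state, so the carbamoyl group is handed from carbon to oxygen while C6 exchanges one carbon neighbour for another. How long are the three forming and breaking bonds at the saddle point? The calculation gives 2.14 Å for C6-C5 and 1.52 Å for C4-O1 and 2.37 Å for C6-C4 at the transition state. How far has each bond come? For what follows, by bond order is meant the Wiberg bond order in the IAO basis, by charge the IAO charge, at B3LYP-D3(BJ)/def2-SVP on the data set's geometries. On the ring-making bond and the new bond to oxygen: the bond order of C6-C5 at the transition state, 0.27, is smaller than that of C4-O1, 0.71. Expressed as shares, C6-C5 has made 28% of its change in bond order at the transition state, and C4-O1 has made 69% of its change in bond order. The calculation finds that C4-O1 is further along than C6-C5 at the transition state. For the breaking bond, C6-C4 has made 75% of its change in bond order at the transition state, and at the transition state, C6-C5 is less advanced than C6-C4. What does C6 carry while it is held by two partial bonds? The calculation assigns a charge of -0.57 e on C6 at the transition state, beside a charge of 0.55 e on C4. The carbonyl bond of the second amide shows a bond order of 1.17 for C5-O1. Where does the saddle point stand between the two sides? Across the bonds, the three forming and breaking bonds have made 57% of their change in bond order on average, and the saddle point is central. How evenly the changes are shared is expressed by a synchronicity of 0.75 at the transition state. How high is the barrier? For the energies, barriers are counted from the reactant as the data set optimised it on its own; unless something else is named they are given in electronic energy, in the gas phase, at B3LYP-D3/TZVP. The energies are the RGD1 data set's own, at B3LYP-D3/TZVP; the set assigned the saddle point to this reaction with a trained classifier and reports no path followed from it at a DFT level; bond orders and charges are ours, at B3LYP-D3(BJ)/def2-SVP on the data set's geometries. The calculation gives a barrier of 90.8 kcal/mol in electronic energy at B3LYP-D3/TZVP in the gas phase (above the reactant as the data set optimised it on its own). How do the two sides compare? The calculation gives a reaction energy of 34.8 kcal/mol in electronic energy at B3LYP-D3/TZVP in the gas phase (between the molecules of the two sides, each as the data set optimised it on its own). For the way back from the cyclopropyl product the calculation gives a reverse barrier of 55.9 kcal/mol in electronic energy at B3LYP-D3/TZVP in the gas phase (above the product as the data set optimised it on its own).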